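Bonds to make and break in `[H]/N=[C:1](\N)[N:9](N)N[C:4](C)=[CH2:7]>>[H]/N=[C:1](\N)[CH2:7][C:4]1(C)N[N:9]1N`: make C1-C7 and N9-C4, break N9-C1, and C4-C7 drops to a single bond. A carbon-carbon bond forms, a carbon-nitrogen bond forms, a carbon-nitrogen bond breaks and a carbon-carbon double bond becomes a single bond: this step and the other members of its class, steps that start from one molecule, taken from two public data sets and computed anew, share this pattern of bonds. Membership goes by the changing bonds and by which of them share an atom, not by what else the molecule bears; the largest member has 10 non-hydrogen atoms.

The reactant is one open chain with no ring. C1 is the carbon of an amidine-type unit: it carries a doubly bonded imine nitrogen, an amino group and N9. N9 is the middle nitrogen of a run of three: it bears C1, an amino group of its own and a secondary nitrogen that links it to C4. C4 is an alkene carbon with that linking nitrogen, a methyl group and a double bond to C7, and C7 is a terminal methylene. C1 and C7 stand at opposite ends of the stretch running through N9, the linking nitrogen and C4. At the saddle point the reacting atoms C1, C7, C4 and N9 form a ring of four atoms. The product holds a new three-membered ring of C4, N9 and the linking nitrogen. C7 is now a methylene bridge between C1 and C4, C1 bears C7 in place of N9, and C4 is a saturated ring carbon bearing the methyl group and C7.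

Counted from the minimum at the reactant end of the path: electronic energies, gas phase, geometries from B3LYP-D3(BJ)/def2-SVP throughout. -3.6 kcal/mol: by so much this step's barrier moves from B3LYP-D3(BJ)/def2-SVP, 82.7 kcal/mol, to ωB97M-V/def2-TZVP, 79.1 kcal/mol. In its class, 182 steps computed alike, the same change comes to -1.7 kcal/mol in the median and to between -3.8 kcal/mol and +2.4 kcal/mol in eight of ten: this step lies inside that span. A median move of -1.7 kcal/mol is less than the scatter around it: the allowance counts for more than the median; what carries over to a next step computed alike is the barrier at B3LYP-D3(BJ)/def2-SVP plus the class's median, with an allowance of 4.1 kcal/mol, as an estimate of the barrier at ωB97M-V/def2-TZVP: in the class itself that held for eight of ten or more of the steps. If nothing is added, this step's barrier at B3LYP-D3(BJ)/def2-SVP is 3.6 kcal/mol off the one at ωB97M-V/def2-TZVP; with the median added the sum reads 81.0 kcal/mol and misses by 1.9 kcal/mol: within the allowance. This step belongs to the 182 steps counted.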